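I start with what the forecaster could see. It had the structures, the list of bonds that change, the level and the medium. It had no number from the calculation: no energy, no length, no charge. So I do the same thing and begin with the drawing.

I write the step down: `[N-:2]=[N+:9]=[O:6].Fc1cccc([C:1]#[CH:5])c1>>Fc1cccc(-[c:1]2[n:2][n:9][o:6][cH:5]2)c1`.

The step drawn here, read from left to right, is a 1,3-dipolar cycloaddition of nitrous oxide to an alkyne.

Partner A is `[N-:2]=[N+:9]=[O:6]`, which bears N2, O6 and N9, and partner B is `[CH:5]#[C:1]c1cccc(F)c1`, which bears C1 and C5.

Now I read the atoms one by one. Partner A is a linear chain of three atoms. N9 sits in the middle, N2 at one end and O6 at the other. N9 carries the formal positive charge, and N2 carries the formal negative one. Partner B is a terminal alkyne. C1 carries the aryl ring, and C5 carries the hydrogen. The fluorine sits meta to the alkyne on that ring. Two bonds form: O6-C5 and N2-C1. The ring that closes has five atoms: C1, N2, N9, O6 and C5. N9 stays between N2 and O6 in that ring. C1 and C5 stay bonded to each other. I commit to that reading and move on.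

Now I follow the forecaster through its reasoning. The forecaster judged this chain a reluctant partner for the alkyne. The forecaster reasoned that bending the chain and distorting the linear alkyne would both be costly. It expected a further charge in free energy for bringing two molecules together. It expected those costs to add up to one firm figure for the barrier.

Next came the geometry. The forecaster expected two unequal forming bonds. It reasoned that N2 would be the nucleophilic and polarizable end of the chain, but it probably mistook the nucleophilic end, which in nitrous oxide is usually the oxygen. It thought the aryl group and the meta fluorine would make C1 the better acceptor, probably also a mistake, since an aryl group usually gives that role to the far carbon, here C5. It expected the engagement of oxygen to be weak. It expected N2-C1 to be the shorter bond at the saddle point, and it expected O6-C5 to be the longer one. The forecaster reasoned that the new ring would be incomplete at the saddle point. The transition state should then sit near the middle of the path.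

Now I turn to the calculation. Energies are given in free energy (harmonic, 1 M) at ωB97M-V/def2-TZVP//B3LYP-D3(BJ)/def2-SVP in the gas phase and a barrier is counted from the separated molecules, unless something else is named. I take the frontier orbitals next. Partner A has the HOMO of partner A at -9.4 eV at B3LYP-D3(BJ)/def2-SVP and the LUMO of partner A at -0.5 eV at B3LYP-D3(BJ)/def2-SVP. Partner B has the HOMO of partner B at -6.7 eV at B3LYP-D3(BJ)/def2-SVP and the LUMO of partner B at -1.3 eV at B3LYP-D3(BJ)/def2-SVP. Which pairing has the narrow gap? The gap from the HOMO of partner B to the LUMO of partner A at B3LYP-D3(BJ)/def2-SVP, 6.2 eV, is smaller than the gap from the HOMO of partner A to the LUMO of partner B at B3LYP-D3(BJ)/def2-SVP, 8.0 eV.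

Next I want the cost of reaching the saddle point, split by partner. The 29.2 kcal/mol of electronic energy to distort partner A, the 11.1 kcal/mol of electronic energy to distort partner B and the electronic interaction energy of -15.8 kcal/mol between them add up to the barrier of 24.5 kcal/mol in electronic energy above the separated molecules at B3LYP-D3(BJ)/def2-SVP in the gas phase.

Now the free energy, level by level. On the geometries optimised at B3LYP-D3(BJ)/def2-SVP, the saddle point's and those of the minima on both sides, the barrier in free energy (harmonic, 1 M) above the separated molecules in the gas phase comes to 33.4 kcal/mol at B3LYP-D3(BJ)/def2-SVP, 31.5 kcal/mol at B3LYP-D3(BJ)/6-31G(d), 39.2 kcal/mol at M06-2X/6-311+G(d,p), 37.0 kcal/mol at M06-2X/6-31G(d) and 38.8 kcal/mol at ωB97M-V/def2-TZVP. The blind forecast of 37.0 kcal/mol for the barrier in free energy (harmonic, 1 M) above the separated molecules at ωB97M-V/def2-TZVP//B3LYP-D3(BJ)/def2-SVP in the gas phase came out 1.8 kcal/mol too low, which counts as a hit.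

On the product side I note a reaction energy that comes to -32.2 kcal/mol between the separate, relaxed molecules of the two sides, in free energy (harmonic, 1 M) at ωB97M-V/def2-TZVP//B3LYP-D3(BJ)/def2-SVP in the gas phase. I take the path as a whole: the path has a single stage.

Now the two new bonds at the saddle point, one at a time. The optimised structure has an O6-C5 distance of 2.10 Å at the transition state. The forecast of 2.33 Å for O6-C5 came out 0.23 Å too long.

The second new bond comes in with an N2-C1 distance of 2.08 Å. The forecast of 2.02 Å for N2-C1 came out 0.06 Å too short, which counts as a hit.

For scale, I set down an O6-C5 distance of 1.33 Å at the product end of the path and an N2-C1 distance of 1.38 Å.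

Lengths are one measure, and electrons are another. The bond orders are of Wiberg's kind, in the IAO basis and the charges are IAO charges, at B3LYP-D3(BJ)/def2-SVP. Charge passes between the partners: partner B has given up 0.08 e of charge at the transition state, and partner A has taken up 0.08 e of charge at the transition state. The carbon pair begins with C5 with a charge of -0.22 e at the reactant end of the path beside C5 with a charge of -0.16 e at the transition state. Then comes C1 with a charge of -0.03 e at the reactant end of the path beside C1 with a charge of -0.03 e at the transition state.

Now the bond orders. The new bonds show an O6-C5 bond order of 0.30 and an N2-C1 bond order of 0.35. The bonds present from the start stand at an O6-N9 bond order of 1.43, an N9-N2 bond order of 2.14 and a C5-C1 bond order of 2.42.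

How far has each new bond come? O6-C5 has covered 25% of the way to its product bond order, and N2-C1 has covered 29% of the way to its product bond order. At the transition state, N2-C1 and O6-C5 are about equally far along, with a synchronicity of 0.92 at the transition state. The two forming bonds have made 27% of their change in bond order on average at the transition state.

Where does that place the saddle point on the path? The blind forecast that the transition state would be central does not hold: this is an early transition state.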